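How far along its path does the saddle point of this step lie, and where does that place the step among the others of its class?

At the reactant end of the path every bond is still as drawn on the left side of this reaction: `C/[N+:3]([CH2-:4])=[CH:8]\C#N.N#CC[CH:9]=[CH2:1]>>C[N:3]1[CH2:4][C@@H:9](CC#N)[CH2:1][C@H:8]1C#N`. The step drawn here, read from left to right, is a 1,3-dipolar cycloaddition of an azomethine ylide to an alkene.

The azomethine ylide `C/[N+:3]([CH2-:4])=[CH:8]\C#N` has its three reacting atoms in the row C4, N3, C8. N3 stands in the middle, carries the formal positive charge and bears a methyl group; it is joined by a single bond to C4 and by a double bond to C8. C4 is a methylene carbon with two hydrogens and the formal negative charge. C8 bears one hydrogen and a cyano group, which sits directly on this reacting atom.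

The alkene `N#CC[CH:9]=[CH2:1]` has its double bond between C1 and C9. C1 is the terminal methylene end, with two hydrogens and no other group. C9 bears one hydrogen and a cyanomethyl group, and the cyano group of this molecule stands one carbon removed from C9.

Two bonds form in the step. C8-C1 forms between the cyano-bearing end of the ylide and the methylene end of the alkene. C4-C9 forms between the methylene end of the ylide and the alkene carbon that bears the cyanomethyl group. C1-C9 and N3-C8 each drop to a single bond. The new bonds close one ring in the same step.

The product `C[N:3]1[CH2:4][C@@H:9](CC#N)[CH2:1][C@H:8]1C#N` carries no formal charges. It is a saturated ring of five atoms, a pyrrolidine, and the ring runs N3, C4, C9, C1, C8 and back to N3. The methyl group stays on N3, the cyano group stays on C8 and the cyanomethyl group stays on C9. C4 and C1 are the two methylene carbons of the ring. C8 and C9 are both joined to C1, and each is a stereocentre as drawn. The saddle point between these two ends has the endo shape.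

How far a bond has come means the share that it has made of its change in Wiberg bond order between the path's two ends; energies are electronic, at B3LYP-D3(BJ)/def2-SVP, in the gas phase, counted from the complex of the two partners. 5.5 kcal/mol is the barrier, -44.8 kcal/mol the reaction energy. The saddle point has C8-C1 at 2.41 Å (bond order 0.28) and C4-C9 at 2.34 Å (bond order 0.31). 28%: so far, on the mean, the two forming bonds have come at the saddle point; over 258 steps of the class, computed alike, the median is 27%, and the middle eight tenths run from 20% to 30%: this step lies inside that span. These steps split at their median reaction energy, -43.0 kcal/mol: the more downhill half has its saddle points at a median of 26%, the other half at 27%: within a point of each other: in this class the two halves do not part; this step is of the more downhill half. Three classes, computed alike and ordered by their median reaction energies, each with that median and, behind it, the median of how far the bonds have come at its saddle points: this step's own class, 258 steps: -43.0 kcal/mol, 27%; 142 steps of the kind a loss of carbon dioxide from a beta-lactone ([2+2] cycloreversion to an alkene): -14.7 kcal/mol, 59%; 67 steps of the kind a [1,7]-sigmatropic hydrogen shift: -3.7 kcal/mol, 49%. Within 7 points of the median of this step's class: there lie eight of ten or more of its steps, and so much a next step of the class has to allow for. This step's reaction energy is better taken from ωB97M-V/def2-TZVP, which on the same geometries gives -54.2 kcal/mol. At ωB97M-V/def2-TZVP the median reaction energy for this step's class would be about -52 kcal/mol in place of -43.0 kcal/mol.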